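`C[Si](C)(C)O[C:5]1=[CH:2][C@@H:9]([SiH3:7])[CH:8]=[CH:3]1`

The bonds to watch are Si7-C8 and Si7-C9, in this reaction as drawn: `C[Si](C)(C)O[C:5]1=[CH:2][C@@H:9]([SiH3:7])[CH:8]=[CH:3]1>>C[Si](C)(C)O[C:5]1=[CH:3][C@H:8]([SiH3:7])[CH:9]=[CH:2]1`. As drawn, from left to right, this step is a [1,5]-sigmatropic shift of a silyl group around a cyclopentadiene ring. Si7-C8 forms and Si7-C9 breaks. That makes one bond made and one bond lost, and both belong to the same silicon, Si7, which carries three hydrogens besides its bond to the ring. C8 and C9 are direct neighbours in the ring, so the silyl group moves by one ring position, from C9 to C8.

The rest of the work is in the ring bonds. Going round the reactant, the ring runs C5, C2, C9, C8, C3 and back to C5. Its double bonds lie between C5 and C2 and between C8 and C3, and C9 is the saturated ring carbon, holding the silyl group and one hydrogen. In the product C8 has that role, holding the silyl group and one hydrogen. To get there, C9-C2 rises to a double bond and C3-C5 rises to a double bond, while C8-C3 drops to a single bond and C5-C2 drops to a single bond.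

Now for what sits on and next to these atoms. C8 and C9 each carry one hydrogen on both sides of the arrow, and so do C2 and C3. C5 carries the one large substituent, a trimethylsilyloxy group: an oxygen on the ring, then a silicon with three methyl groups. C5 is joined to C2 and C3, C2 is joined to C9, and C3 is joined to C8, so C5 stands two bonds from each end of the shift. None of the bonds inside the trimethylsilyloxy group changes.

Written without labels, the two sides are `C[Si](C)(C)OC1=C[C@@H]([SiH3])C=C1` and `C[Si](C)(C)OC1=C[C@H]([SiH3])C=C1`. They have the same connections, with opposite handedness at the ring carbon bearing the silyl group, which makes reactant and product mirror images.

At B3LYP-D3(BJ)/def2-SVP in the gas phase: electronic energies, counted from the minimum at the reactant end of the path; a bond's progress is the share made of its change in Wiberg bond order between the path's two ends. The step has a barrier of 15.7 kcal/mol and a reaction energy of 0.0 kcal/mol. At the saddle point Si7-C8 measures 2.16 Å (bond order 0.43) and Si7-C9 measures 2.16 Å (bond order 0.44). 50%: so far, on the mean, the two forming and breaking bonds have come at the saddle point; over 152 steps of the class, computed alike, the median is 51%, and the middle eight tenths run from 49% to 54%: this step lies at the lower edge of that span, within a point of its end. Halved at the median of their reaction energies, +1.4 kcal/mol, these steps show a median of 50% at the saddle points of the half with the lower reaction energies and of 52% in the other half: in this class the bonds have come less far at the saddle points of the steps with the lower reaction energies; this step is of the half with the lower reaction energies. Its class beside two others computed alike, in the order of their median reaction energies; each gives that median and the median of how far the bonds have come at the saddle points: 123 steps of the kind a 1,3-dipolar cycloaddition of an azomethine ylide to an alkyne: -67.2 kcal/mol, 21%; 2,117 steps of the kind a Claisen-type [3,3]-sigmatropic rearrangement of an allyl vinyl or allyl aryl ether, sulfide or amine: -16.3 kcal/mol, 44%; this step's own class, 152 steps: +1.4 kcal/mol, 51%. Eight of ten or more of the steps of this step's class keep within 3 points of its median; allow for as much on a next step of the class; less far the lower that next step's reaction energy.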